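`[CH:8]#[N+:4][CH2-:2].CCC[C:3]#[C:5]C`

A methylene end and a methine end flank N4 in `[CH:8]#[N+:4][CH2-:2]`: C2 bears two hydrogens, C8 bears one, and the formal charges stand on N4, positive, and on C2, negative. In `CCC[C:3]#[C:5]C` the triple bond C3-C5 has a propyl group on C3 and a methyl group on C5. Neither alkyne carbon bears a hydrogen.

Which new bonds can these two molecules make? Each end of the ylide can meet either alkyne carbon, and two orientations result. Path 2, drawn as `[CH:8]#[N+:4][CH2-:2].CCC[C:3]#[C:5]C>>CCC[C:3]1=[C:5](C)[CH2:2][N:4]=[CH:8]1`, forms C8-C3 and C2-C5. Path 1, drawn as `[CH:8]#[N+:4][CH2-:2].CCC[C:3]#[C:5]C>>CCC[C:3]1=[C:5](C)[CH:8]=[N:4][CH2:2]1`, forms C8-C5 and C2-C3. Both products are five-membered rings, `CCC[C:3]1=[C:5](C)[CH2:2][N:4]=[CH:8]1` and `CCC[C:3]1=[C:5](C)[CH:8]=[N:4][CH2:2]1`, and the triple bond of the alkyne ends as a double bond of each ring, as does the triple bond N4-C8 of the ylide. In the product of path 2 the methylene carbon C2 sits next to the methyl-bearing C5, and the methine carbon C8 sits next to the propyl-bearing C3. In the product of path 1 these neighbours are swapped.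

What separates the two orientations? From the structures alone, one would expect very little to do so. The forecaster reasoned that propyl and methyl would be almost equivalent electronically. The forecaster judged that the two ends of the ylide were both small, so neither orientation should pay a clear penalty for meeting the propyl end. The alkyl groups should also point outward along the triple-bond axis and interact little with the incoming ends. The two barriers should then come out about the same.

For the energies, the level is ωB97M-V/def2-TZVP//B3LYP-D3(BJ)/def2-SVP in the gas phase and the energies are given in electronic energy, unless something else is named; a barrier is counted from the separated molecules. The blind forecast that the two barriers would come out about the same holds: the barrier in electronic energy above the separated molecules at ωB97M-V/def2-TZVP//B3LYP-D3(BJ)/def2-SVP in the gas phase on path 2, 12.3 kcal/mol, and that on path 1, 12.2 kcal/mol, are about the same.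

Next come the two saddle points. By bond order is meant the Wiberg bond order in the IAO basis, by charge the IAO charge, at B3LYP-D3(BJ)/def2-SVP. How far have the new bonds come? Path 2 pairs C8 with C3 and C2 with C5. Here the calculation has lengths of 2.44 Å for C8-C3 and 2.44 Å for C2-C5 at the transition state of path 2. C2-C5 and C8-C3 are about equally far along at the transition state of path 2. Path 1 pairs C8 with C5 and C2 with C3. The optimised structure has lengths of 2.46 Å for C8-C5 and 2.43 Å for C2-C3 at the transition state of path 1. C2-C3 and C8-C5 are about equally far along at the transition state of path 1. As for the position of these saddle points along the way, the transition state is early in both paths.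

With both structures in view, the barriers can be set side by side: the barrier in electronic energy above the separated molecules at ωB97M-V/def2-TZVP//B3LYP-D3(BJ)/def2-SVP in the gas phase of path 1 and that of path 2 lie 0.1 kcal/mol apart, which counts as about the same. Path 1 and path 2 lie too close to name a winner.

What do the charges add? At the two ends of the ylide, the two paths are about the same in the charge on C8 and the charge on C2, all at the transition state. The alkyne carbons are the place where the two paths can be told apart. The saddle point of path 2 has C3 with a charge of -0.06 e at the transition state of path 2 and C5 with a charge of -0.10 e. The saddle point of path 1 has C5 with a charge of -0.06 e at the transition state of path 1 and C3 with a charge of -0.10 e.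

What about the two rings as products? The reaction energy in electronic energy between the separate, relaxed molecules of the two sides at ωB97M-V/def2-TZVP//B3LYP-D3(BJ)/def2-SVP in the gas phase on path 2, -93.2 kcal/mol, and that on path 1, -93.1 kcal/mol, are about the same.

One further comparison concerns the barriers at the level of the geometries. The barrier in electronic energy above the separated molecules at B3LYP-D3(BJ)/def2-SVP in the gas phase on path 2, 10.1 kcal/mol, and that on path 1, 10.0 kcal/mol, are about the same.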